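A: Take the rings of this molecule first: `Cc1cc(-c2ccc3c(c2)CCN(CCCSc2n[n:2][c:4](-[c:1]4[c:5]5[cH:6]c(C)ncc5cc[cH:7]4)[n:8]2[CH3:9])CC3)n(C)n1`. I count a triazole, an isoquinoline, a benzene fused to an azepine, and a pyrazole.

B: The triazole holds the centre. Its C4 is bonded to C1 of the isoquinoline by a single bond, the only direct link between those two ring systems. Its other ring carbon carries a sulfur atom, and a carbon chain runs from there to the azepine nitrogen.

A: And the far end?

B: The benzene of that fused pair bears the pyrazole, which has a methyl group on a ring carbon and another on a ring nitrogen. All of that lies a long way from C1-C4, and we follow only that bond here.

A: What does it do?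

B: The motion is a rotation about the bond that joins two aromatic rings, through the plane.

A: Which atoms flank the axis on each ring?

B: Next to the axis, N8 bears a methyl group, N2 is bare, C5 belongs to a fused ring and C7 bears a hydrogen. On the isoquinoline, H6 sits on the carbon next to C5, in the ring holding the nitrogen.

A: Where do the structures and energies come from?

B: A neural network potential named OrbMol v2 supplied the geometries and energies.

A: Two edges must pass each other in the turn. Which atom goes by which?

B: In the flat form C5 lines up with N2, and C7 with N8. The passage with C5 facing N8 was not computed.

A: Do the rings really reach one plane at the top?

B: The twist of one ring against the other reads 1° at the top, against about 50° at the outset and about 50° at the finish. The torsion C5-C1-C4-N8 measures 179° at the top.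

A: Does the axis stretch on the way up, and does the angle at C1 open?

B: C1-C4 runs from 1.47 Å through 1.48 Å at the top to 1.47 Å. The angle C7-C1-C4 goes from 120° at the outset to 121° at the top and to 120° at the finish.

A: Which atoms meet as the edges go by?

B: On the edge where C5 faces N2, the closest contact at the top is H6···N2 at 2.11 Å. Where C7 passes N8, the nearest approach is H7···H9 at 2.05 Å.

A: What does the passage cost?

B: Gas-phase electronic energy is meant, measured from the starting minimum, unless noted. The turn takes a climb of 5.3 kcal/mol in electronic energy to the saddle point, and the calculation gives 6.6 kcal/mol as the free energy of activation at 298 K (low modes after Grimme). The path started from a single starting conformer.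

A: Start and end are drawn alike. How do their energies compare?

B: The end minus the start is 0.0 kcal/mol in electronic energy, too little to call one the lower. In free energy at 298 K, the end minus the start is 0.2 kcal/mol. The potential imitates ωB97M-V/def2-TZVPD.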